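Look at the drawn structures with me. The amino member starts as `N/[N:2]=[C:6](\N)[O:4][C:5](=O)O` and the methyl member as `C/[N:2]=[C:6](\N)[O:4][C:5](=O)O`. In both, a carboxyl group hangs on O4 through its carbon C5, and O4 is joined to C6, which is double-bonded to N2. What has to happen? C5-N2 forms and C5-O4 breaks, and the four reacting atoms N2, C6, O4 and C5 close a ring at the transition state. The amino member ends as `NC(=O)N(N)C(=O)O`, the methyl member as `CN(C(N)=O)C(=O)O`.

Where does the one change sit? Directly on N2, an atom that receives a new bond.

What would you expect from that? The forecaster reasoned that a methyl group should push up the lone pair on the nitrogen and should make it a better nucleophile toward the carboxyl carbon. It thought that the lone pair of the amino group would stabilise the starting material by conjugation with the carbon-nitrogen double bond, and that part of this would be lost on the way up. It argued that the amino group would also pull density away through the nitrogen-nitrogen bond, and that two neighbouring lone pairs would repel at the transition state. The methyl member was therefore expected to have the easier climb.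

Now we need energies, and here is the convention: what follows is electronic energy at ωB97M-V/def2-TZVP on geometries from B3LYP-D3(BJ)/def2-SVP in the gas phase wherever nothing else is named, with each barrier counted from the minimum at the reactant end of the path. For the two climbs the calculation gives a plain result: the barrier in electronic energy above the minimum at the reactant end of the path at ωB97M-V/def2-TZVP//B3LYP-D3(BJ)/def2-SVP in the gas phase of the amino member and that of the methyl member lie 0.0 kcal/mol apart, which counts as about the same. On the barriers, then: the blind forecast that the methyl member would have the lower barrier does not hold: the barrier in electronic energy above the minimum at the reactant end of the path at ωB97M-V/def2-TZVP//B3LYP-D3(BJ)/def2-SVP in the gas phase for the methyl member, 20.1 kcal/mol, and that for the amino member, 20.1 kcal/mol, are about the same.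

How do the two transition states look? A word on the quantities: charges are IAO charges and bond orders are Wiberg bond orders in the IAO basis, at B3LYP-D3(BJ)/def2-SVP. Start with the two bonds at C5: C5-O4 and C5-N2 are about equally far along at the transition state of the amino member. As for the place on the path, the transition state is central in both members. Side by side, the two members are about the same in the share of its change in bond order that C5-N2 has made, the share of its change in bond order that C5-O4 has made, the charge on C5 and the charge on O4, all at the transition state. Then turn to the atom that carries the varied group, where the charge on N2 at the transition state of the amino member, -0.26 e, is more positive than that at the transition state of the methyl member, -0.30 e. And where does the step end? The calculation finds that the reaction energy in electronic energy between the minima at the two ends of the path at ωB97M-V/def2-TZVP//B3LYP-D3(BJ)/def2-SVP in the gas phase for the amino member, -23.7 kcal/mol, is lower than that for the methyl member, -22.2 kcal/mol.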